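Which bonds have to be made and broken in `COC[S@@:3](=O)[O:9][C:1](C)(C)[C:7]#[CH:4]>>COC[S@:3](=O)([CH:4]=[C:7]=[C:1](C)C)=[O:9]`?

The step drawn here, read from left to right, is a [2,3] rearrangement of a propargyl sulfinate to an allenyl sulfone.

The new bond C4-S3 forms, and C1-O9 breaks. O9 has C1 and S3 as its neighbours in the reactant, and S3 alone in the product.

How do the bonds along the chain differ between the two ends? C4-C7 is a triple bond in the reactant and a double bond in the product. C7-C1 rises to a double bond, and O9-S3 rises to a double bond as well.

What sits at the reacting atoms? In the reactant, S3 carries a methoxymethyl group and a doubly bonded oxygen besides O9. C1 bears two methyl groups, and C4 is the alkyne end with one hydrogen. In the product, C4, C7 and C1 make up the allene, with S3 and one hydrogen at C4 and two methyl groups at C1.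

Which atoms take part at the saddle point? There the reacting atoms form a ring of five atoms: S3, O9, C1, C7 and C4.

Every barrier here is an electronic energy at B3LYP-D3(BJ)/def2-SVP; a solvent model enters by single points alone, on the geometries optimised in the gas phase; the zero of every barrier is the reactant at its lowest located minimum.

For this step the calculation gives a barrier of 29.3 kcal/mol in the gas phase and of 28.4 kcal/mol in a conductor-like polarizable continuum model of toluene; that makes a shift of -0.9 kcal/mol.

Taking the 79 counted steps of the class together, the shifts centre on a median of -1.0 kcal/mol, with eight of ten inside -1.6 kcal/mol to -0.7 kcal/mol; this step belongs to those counted and lies within that span.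

Where a further step of this class comes in, the class's rule gives that step's barrier in the conductor-like model of toluene as the one in the gas phase less 1.0 kcal/mol; the margin that goes with the estimate is 0.6 kcal/mol, the farthest that the span runs from its median; the margin tells how well the one medium's barrier can stand in for the other's, nothing on the continuum model's accuracy; with 0.6 kcal/mol of margin on 1.0 kcal/mol, eight cases of ten share the sign of the shift, while its size runs from -1.6 kcal/mol to -0.7 kcal/mol.

Carried out on this step, the rule gives 29.3 kcal/mol less 1.0 kcal/mol, that is 28.3 kcal/mol, beside 28.4 kcal/mol computed in the conductor-like model of toluene; the gap, 0.1 kcal/mol, lies inside the margin; without the 1.0 kcal/mol of the rule the gap is 0.9 kcal/mol.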